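I start at the reactant end, with the two molecules as drawn. I write the step down: `N#CC[C:9]#[N+:6][S-:5].CC(=O)O[CH:2]=[C:8](C)C>>CC(=O)O[C@@H:2]1[S:5][N:6]=[C:9](CC#N)[C:8]1(C)C`. The step drawn here, read from left to right, is a 1,3-dipolar cycloaddition of a nitrile sulfide to an alkene.

I read the left side. S5 carries the formal negative charge. S5 is bonded to N6, and N6 carries the formal positive charge. N6 is joined to C9 by a triple bond. C9 holds a methylene group, and that methylene group carries a cyano group. That is one molecule. The other has a double bond between C2 and C8. C2 holds one hydrogen and the oxygen of an acetate group. C8 holds two methyl groups.

Now the right side. The product as drawn holds a five-membered ring. Its atoms run C2, S5, N6, C9, C8 and back to C2. I compare the two sides bond by bond. C9-C8 forms. S5-C2 forms. Those are the two new bonds. C8-C2 drops to a single bond. C9-N6 is triple on the left and double on the right. The cyano group and the acetate group are drawn unchanged on both sides.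

I need the terms for the numbers. Energies are given in electronic energy at B3LYP-D3(BJ)/def2-SVP in the gas phase, unless something else is named, and a barrier is counted from the complex of the two partners. The charges are IAO charges and the bond orders are of Wiberg's kind, in the IAO basis.

Now the path. Where does the transition state lie? The transition state lies at 27% of the stretch of the path in which the bonds change. Judged by how far the bond changes have come, the transition state is early. How many stages does the path have? The path runs in one stage. How high is that transition state? The calculation finds a barrier in electronic energy above the complex of the two partners at B3LYP-D3(BJ)/def2-SVP in the gas phase that comes to 14.1 kcal/mol, with a barrier in electronic energy above the complex of the two partners at ωB97M-V/def2-TZVP//B3LYP-D3(BJ)/def2-SVP in the gas phase that comes to 17.4 kcal/mol beside it.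

Do C9-C8 and S5-C2 change together or one after the other? C9-C8 is half changed at 39% of the stretch of the path in which the bonds change, and S5-C2 is half changed at 48% of that stretch.

Now I read C9-C8 and S5-C2 in the structure itself. 51% into the stretch of the path in which the bonds change, the electronic energy at B3LYP-D3(BJ)/def2-SVP in the gas phase stands at 5.5 kcal/mol above the complex of the two partners; C9-C8 is 1.90 Å long (bond order 0.67), S5-C2 is 2.65 Å long (0.51).

I keep my eye on the same two bonds, C9-C8 and S5-C2. 99% into that stretch the energy stands at -29.6 kcal/mol; C9-C8 is 1.55 Å long (bond order 0.95), S5-C2 is 2.07 Å long (0.87).

At 99% of that stretch the path is not yet at its end: the energy there lies 9.3 kcal/mol above the minimum at the product end of the path. The step as drawn has a -38.9 kcal/mol reaction energy in electronic energy between the minima at the two ends of the path at B3LYP-D3(BJ)/def2-SVP in the gas phase. This step's reaction energy is better taken from ωB97M-V/def2-TZVP, which on the same geometries gives -50.7 kcal/mol.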